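Question: for the step `[H]/N=[C:8](/C[NH:6][CH:1]=O)[N:4]=C>>[H]/N=[C:8]1/C[NH:6]1.C=[N:4][CH:1]=O`, in what sequence do the four reacting bonds change, where does the transition state lie, and how high is the barrier?

Start with the reactant as drawn, `[H]/N=[C:8](/C[NH:6][CH:1]=O)[N:4]=C`. C8 is an amidine carbon: it carries an imine nitrogen with one hydrogen, a methylene carbon, and N4. N4 in turn is doubly bonded to a terminal methylene group. The methylene carbon on C8 leads to N6, an amide nitrogen with one hydrogen, and N6 carries the formyl carbon C1 with its oxygen. The products are `[H]/N=[C:8]1/C[NH:6]1` and `C=[N:4][CH:1]=O`. To get there, N6-C8 forms and C1-N4 forms, while C8-N4 breaks and N6-C1 breaks. The four reacting atoms make a ring of four atoms at the transition state. N6 and C8 are already linked through the methylene carbon, so the new N6-C8 bond closes a three-membered ring. The formyl group ends up on N4.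

What would one expect from the structures alone? The forecaster mistook N6 for the only nucleophile present, though the imine nitrogens and the formyl oxygen are nucleophilic too, and reasoned that C8 is the electrophile. It reasoned that N6 would attack C8 and push electron density onto N4. The enriched N4 should then capture C1, and the two old bonds should give way during that capture. The forecaster therefore expected N6-C8 to change before C8-N4. It pictured a path over a single saddle that would run in two stages, with ring closure expected to come before the formyl transfer. The forecaster thought the small ring and the sacrificed amide bond would make the step costly in energy, so it expected a late transition state. The forecaster judged the amide nitrogen a reluctant nucleophile, and it expected the barrier to lie above those of ordinary ring closures.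

Now follow the path from the reactant end. Two conventions come beforehand: what follows is electronic energy at B3LYP-D3(BJ)/def2-SVP in the gas phase wherever nothing else is named, with each barrier counted from the minimum at the reactant end of the path, and the bond orders are of Wiberg's kind, in the IAO basis. The place to look on the way up is the formyl carbon C1, which stands between N6 and N4: 26% into the stretch of the path in which the bonds change, the electronic energy at B3LYP-D3(BJ)/def2-SVP in the gas phase stands at 51.7 kcal/mol above the minimum at the reactant end of the path; N6-C8 is 2.23 Å long (bond order 0.07), C1-N4 is 1.74 Å long (0.48), C8-N4 is 1.43 Å long (0.98), N6-C1 is 1.65 Å long (0.80). As for the sequence on this side of the ring, along the path N6-C1 changes before N6-C8, and along the path C8-N4 lags behind C1-N4. The guess that ring closure would come before the formyl transfer therefore does not hold. On the shape of the path: the blind forecast that the path would run in two stages does not hold: along the path the bonds change in one stage.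

Where is the top? The calculation places it as follows: the transition state lies at 66% of the stretch of the path in which the bonds change. On its position: the blind forecast that the transition state would be late does not hold: judged by how far the bond changes have come, the transition state is central.

Beyond the top, the place to look is C8, which stands between N6 and N4: 74% into the stretch of the path in which the bonds change, the electronic energy at B3LYP-D3(BJ)/def2-SVP in the gas phase stands at 85.8 kcal/mol above the minimum at the reactant end of the path; N6-C8 is 1.55 Å long (bond order 0.79), C1-N4 is 1.46 Å long (0.90), C8-N4 is 1.65 Å long (0.59), N6-C1 is 2.35 Å long (0.13). On the sequence at C8: the blind forecast that N6-C8 would change before C8-N4 along the path has the numbers leaning its way: they put N6-C8 ahead, though not by enough on every measure for a firm call.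

How high is the climb? The calculation gives a barrier of 88.3 kcal/mol in electronic energy above the minimum at the reactant end of the path at B3LYP-D3(BJ)/def2-SVP in the gas phase. A second level on the same geometries gives a barrier of 87.4 kcal/mol in electronic energy above the minimum at the reactant end of the path at ωB97M-V/def2-TZVP//B3LYP-D3(BJ)/def2-SVP in the gas phase. On the height: the blind forecast of 48.0 kcal/mol for the barrier in electronic energy above the minimum at the reactant end of the path at B3LYP-D3(BJ)/def2-SVP in the gas phase lies 40.3 kcal/mol under the calculated value.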